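Let us put the step on the board: `c1c(ccc(C(F)(F)F)c1)CN(C)c1cc(c([c:2]c1)N(C(CC(C)(C)C)=O)C[CH:8]=[CH2:4])N>>c1(CN(C)c2cc(c3N(C[C@@H:8]([CH2:4])[c:2]3c2)C(=O)CC(C)(C)C)N)ccc(cc1)C(F)(F)F`. One bond has to be made, C8-C2, and as drawn none has to break. C4-C8 drops to a single bond. The drawing shows an attack of an aryl radical on an allyl group that closes a five-membered ring.

Now let us look at what sits around the reacting atoms. In the reactant, C2 is the ring carbon that carries the radical. On one side it has the ring carbon bearing the amide nitrogen, and on the other a ring carbon with a hydrogen. That same nitrogen carries the allyl group, whose methylene group links it to C8. C8 bears one hydrogen, and C4 is the terminal methylene. In the product, C8 is a ring atom and C4 carries the radical.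

We have two questions about the transition state. How far apart are C8 and C2 there? And how long is C4-C8 there, set beside the two sides of the step? The computed structure shows a C8-C2 length of 2.26 Å in the transition state and a C4-C8 distance of 1.35 Å in the transition structure. On the two sides we find C4-C8 of length 1.32 Å at the reactant end and a C4-C8 distance of 1.48 Å at the product end of the path. For the ring bond itself, the calculation yields a C8-C2 separation of 1.52 Å at the product end of the path.

Now we turn to energies. For these, gas-phase electronic energy is meant, counted from the path's first minimum. Energies and geometries were obtained with OrbMol v2, a neural network potential. How high does the barrier lie? We read a barrier of 6.3 kcal/mol. And what about the two sides of the step? Here we have a reaction energy of -29.0 kcal/mol, between the two end minima. The path began from one starting conformer. The potential approximates ωB97M-V with def2-TZVPD.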